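`FC(F)/[CH:6]=[CH:2]\[CH2:7][SiH3:9]`

Si9-C6 has to be made and Si9-C7 has to be broken in the reaction `FC(F)/[CH:6]=[CH:2]\[CH2:7][SiH3:9]>>FC(F)[C@H:6]([CH:2]=[CH2:7])[SiH3:9]`. The step drawn here, read from left to right, is a 1,3-silyl shift of an allylsilane. The reactant is an open chain built on three labelled carbons, C6, C2 and C7, with a double bond between C6 and C2 and a single bond between C2 and C7. C6 bears one hydrogen and a difluoromethyl group, whose own carbon carries two fluorines and one hydrogen and stands outside the labelled set. C2 bears one hydrogen. C7 is a methylene carbon with two hydrogens, and its fourth bond goes to Si9. Si9 bears three hydrogens, and all three stay on it on both sides of the arrow. The double bond is drawn cis, with the difluoromethyl group and C7 on the same side. Neither structure holds a ring, and the reactant as drawn has no stereocentre. The changes lie among C6, C2, C7 and Si9. Si9-C7 breaks and Si9-C6 forms, so the silicon ends up bound to the opposite end of the three-carbon unit. C7-C2 rises to a double bond, and C2-C6 drops to a single bond. In the product, C6 bears a hydrogen, the difluoromethyl group, the silyl group and a vinyl group made of C2 and C7, with C7 as its methylene end. These four different groups make C6 a stereocentre, drawn with one defined configuration. Gas phase, electronic energies, barriers from the reactant at its lowest located minimum; the geometries come from B3LYP-D3(BJ)/def2-SVP. This step's barrier is 49.7 kcal/mol at B3LYP-D3(BJ)/def2-SVP and 48.5 kcal/mol at B3LYP-D3(BJ)/def2-TZVP: it moves by -1.2 kcal/mol. The class's own record, 135 steps computed alike: a median move of -1.3 kcal/mol, eight of ten from -1.6 kcal/mol to -0.9 kcal/mol: this step lies inside that span. A next step of this class computed alike: its barrier at B3LYP-D3(BJ)/def2-SVP plus the class's median, give or take 0.4 kcal/mol, is what to expect at B3LYP-D3(BJ)/def2-TZVP: it held in eight of ten or more of these steps. On this step itself 49.7 kcal/mol with the median added gives 48.4 kcal/mol, 0.1 kcal/mol from the 48.5 kcal/mol at B3LYP-D3(BJ)/def2-TZVP: within that allowance; with nothing added the two barriers lie 1.2 kcal/mol apart; this step is itself among the 135 steps counted.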